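`C[C:5]#[N+:8][O-:9].C[C:1](C)=[N:2]CC#N`

How far along its path does the saddle point of this step lie, and does the step go with others of its class?

Look at the ring of five reacting atoms at the saddle point: C5, N8, O9, C1 and N2, three of them from one molecule and two from the other. The step as drawn is `C[C:5]#[N+:8][O-:9].C[C:1](C)=[N:2]CC#N>>C[C:5]1=[N:8][O:9][C:1](C)(C)[N:2]1CC#N`. The step drawn here, read from left to right, is a 1,3-dipolar cycloaddition of a nitrile oxide to an imine.

Take the two molecules in turn. One is the nitrile oxide `C[C:5]#[N+:8][O-:9]`, whose three reacting atoms run in a chain: C5, N8, O9. C5 is joined to N8 by a triple bond, and N8 carries a formal positive charge. O9 is joined to N8 by a single bond and carries a formal negative charge. C5 bears a methyl group, its one substituent.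

The other molecule is the imine `C[C:1](C)=[N:2]CC#N`. Its two reacting atoms are C1 and N2, linked by a double bond. C1 bears two methyl groups. N2 bears a methylene group, and the cyano group stands on that methylene carbon, next to N2 and outside the bonds that change.

Now the bonds. The two ends of the nitrile oxide chain meet the two ends of the imine double bond: C5 meets N2, and O9 meets C1. So two bonds form, C5-N2 and O9-C1. No bond breaks as drawn. C5-N8 drops to a double bond, and N2-C1 drops to a single bond. N8-O9 is drawn as a single bond on both sides of the arrow.

The product is `C[C:5]1=[N:8][O:9][C:1](C)(C)[N:2]1CC#N`, a five-membered ring that runs C5, N8, O9, C1, N2 and back to C5. The formal charges on N8 and O9 are gone. In this ring C5 keeps its methyl group and is doubly bonded to N8. C1 carries O9, N2 and its two methyl groups. N2 carries C1, C5 and the methylene group with its cyano group.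

A bond's progress is the share made of its change in Wiberg bond order from end to end of the path; the energies, electronic, in the gas phase, at B3LYP-D3(BJ)/def2-SVP, count from the complex of the two partners. 18.0 kcal/mol up to the saddle point, -30.5 kcal/mol from end to end of the path. The saddle point has C5-N2 at 2.06 Å (bond order 0.32) and O9-C1 at 2.33 Å (bond order 0.19). On the mean the two forming bonds have come 25% of their way at the saddle point; the 43 steps of its class computed alike show a median of 24%, eight of ten between 20% and 27%: this step lies inside that span. Cut in two at their median reaction energy, -33.2 kcal/mol, these steps part so: the more downhill half has its saddle points at a median of 23%, the other half at 25%: in this class the bonds have come less far at the saddle points of the more downhill steps; this step is of the less downhill half. Over 159 classes computed alike the classes' saddle points lie at a median of 26% in the most downhill third of the classes, by their median reaction energies (-108.0 kcal/mol to -34.6 kcal/mol), of 39% in the middle third and of 51% in the third at the uphill end (-9.5 kcal/mol to +38.3 kcal/mol); this step's class, at -33.2 kcal/mol, stands in the middle third; for related steps textbooks know this direction, the more downhill the earlier the saddle point, as the Hammond postulate. Within 4 points of the median of this step's class: there lie eight of ten or more of its steps, and so much a next step of the class has to allow for; less far the more downhill that next step is.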